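Start at the reactant end of the path, with the drawing and nothing else: `[CH2:7]=[S+:3][O-:4].C[C:2](C)=[CH:6]C(F)F>>C[C:2]1(C)[O:4][S:3][CH2:7][C@@H:6]1C(F)F`. As drawn, from left to right, this step is a 1,3-dipolar cycloaddition of a sulfine (a thiocarbonyl oxide) to an alkene.

I read the left side atom by atom, the way I read any scheme. In the molecule with sulfur, C7 is a methylene end joined by a double bond to S3, S3 carries the positive charge, and O4 sits on S3 with the negative charge. The other molecule is an alkene: C2 bears two methyl groups, C6 bears one hydrogen and the difluoromethyl group, and C2 and C6 share the double bond.

Now the right side. The drawing has two bonds forming, C7-C6 and O4-C2. C7-S3 drops to a single bond, and C6-C2 drops to a single bond. The ring of the product runs from C2 to O4, S3, C7 and C6 and back to C2, five atoms in all. The two methyl groups stay on C2, the difluoromethyl group stays on C6, and the drawing marks C6 as a stereocentre. The formal charges on S3 and O4 are gone on this side of the arrow.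

The calculation treats the endo transition state, with the difluoromethyl group as the reference group on the alkene, and there the reacting atoms form a ring of five atoms.

To read the path I need two conventions. Unless something else is named, an energy here is an electronic energy at B3LYP-D3(BJ)/def2-SVP in the gas phase, and a barrier is counted from the complex of the two partners. Bond orders are Wiberg bond orders in the IAO basis.

The atoms to watch are the pairs C7 and C6, O4 and C2. How far apart do they stand on the way up, and how much bond is there between them? At 25% of the stretch of the path in which the bonds change the electronic energy at B3LYP-D3(BJ)/def2-SVP in the gas phase is 13.5 kcal/mol above the complex of the two partners, with C7-C6 at 2.40 Å (bond order 0.19), O4-C2 at 2.46 Å (0.13).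

Where does the transition state lie? The transition state comes at 39% of the stretch of the path in which the bonds change. Judged by how far the bond changes have come, the transition state is early.

How high is that climb? The calculation gives a barrier in electronic energy above the complex of the two partners at B3LYP-D3(BJ)/def2-SVP in the gas phase that comes to 15.3 kcal/mol. Beside it stands a barrier in electronic energy above the complex of the two partners at ωB97M-V/def2-TZVP//B3LYP-D3(BJ)/def2-SVP in the gas phase that comes to 22.1 kcal/mol.

Along the path the bonds change in one stage.

Back to the pairs C7 and C6, O4 and C2: what do the two new bonds look like at the close of the stretch, and where is the energy? At 100% of the stretch of the path in which the bonds change the electronic energy at B3LYP-D3(BJ)/def2-SVP in the gas phase is 30.4 kcal/mol below the complex of the two partners, with C7-C6 at 1.56 Å (bond order 0.98), O4-C2 at 1.59 Å (0.85). At 100% of that stretch the path is not yet at its end: the energy there lies 8.0 kcal/mol above the minimum at the product end of the path. For the whole step the calculation finds a reaction energy in electronic energy between the minima at the two ends of the path at B3LYP-D3(BJ)/def2-SVP in the gas phase that comes to -38.4 kcal/mol. Oxidised sulfur needs a larger basis than def2-SVP. This step's reaction energy is better taken from ωB97M-V/def2-TZVP, which on the same geometries gives -33.1 kcal/mol.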